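Let us start at the one place that changes. We keep the azide `C[Si](C)(C)N=[N+]=[N-]` fixed and hang a different group on the methylene next to the alkyne: methoxymethyl in `C#CCCOC`, methoxycarbonyloxy in `C#CCOC(=O)OC`, 3-furyl in `C#CCc1ccoc1` and oxazol-2-yl in `C#CCc1ncco1`. We write out the reaction for the methoxymethyl member, and the other three carry the same labels: `C[Si](C)(C)[N:7]=[N+:3]=[N-:9].COCC[C:4]#[CH:6]>>COCC[c:4]1[n:7]([Si](C)(C)C)[n:3][n:9][cH:6]1`.

On the board, N7 carries the silicon, N3 is the central nitrogen and N9 is the terminal one. C4 is the alkyne carbon holding the side chain, and C6 is the end carbon with its hydrogen. Two bonds form, N7-C4 and N9-C6, and no bond breaks. The reacting atoms form a ring of five at the transition state of every member.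

Where does the variation sit relative to these atoms? Each group is joined to a methylene, and that methylene is joined to C4. None of the five reacting atoms is touched.

How do the members sort as drawn? Methoxymethyl and methoxycarbonyloxy are open chains, while 3-furyl and oxazol-2-yl are five-membered rings joined through a ring carbon. The atom bound to the methylene is a carbon in three members and an oxygen in the methoxycarbonyloxy member. The oxazol-2-yl ring holds an oxygen and a nitrogen, the 3-furyl ring an oxygen alone.

Three questions now stand on the board. How high is each barrier, what do the transition states look like from member to member, and which other quantity goes along with the barrier?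

A word on the energies we quote. The setting, unless another is named: electronic energy, ωB97M-V/def2-TZVP//B3LYP-D3(BJ)/def2-SVP, the gas phase, with a barrier measured from the separated molecules.

We take the open-chain pair side by side: the barrier in electronic energy above the separated molecules at ωB97M-V/def2-TZVP//B3LYP-D3(BJ)/def2-SVP in the gas phase for the methoxymethyl member, 23.2 kcal/mol, is higher than that for the methoxycarbonyloxy member, 18.7 kcal/mol. Now we bring in the rings: the barrier in electronic energy above the separated molecules at ωB97M-V/def2-TZVP//B3LYP-D3(BJ)/def2-SVP in the gas phase for the 3-furyl member, 19.8 kcal/mol, is higher than that for the methoxycarbonyloxy member, 18.7 kcal/mol. And the two rings face each other: the barrier in electronic energy above the separated molecules at ωB97M-V/def2-TZVP//B3LYP-D3(BJ)/def2-SVP in the gas phase for the 3-furyl member, 19.8 kcal/mol, and that for the oxazol-2-yl member, 19.5 kcal/mol, are about the same. For the whole group the calculation has a range of 4.5 kcal/mol between the lowest and the highest value of the barrier in electronic energy above the separated molecules at ωB97M-V/def2-TZVP//B3LYP-D3(BJ)/def2-SVP in the gas phase in the series.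

Now the transition states. The bond orders are of Wiberg's kind, in the IAO basis and the charges are IAO charges, at B3LYP-D3(BJ)/def2-SVP. The optimised structures of the open-chain members have lengths of 2.20 Å for N7-C4 and 2.08 Å for N9-C6 at the transition state of the methoxymethyl member and lengths of 2.19 Å for N7-C4 and 2.11 Å for N9-C6 at the transition state of the methoxycarbonyloxy member. Those of the ring-bearing members have lengths of 2.21 Å for N7-C4 and 2.08 Å for N9-C6 at the transition state of the 3-furyl member and lengths of 2.20 Å for N7-C4 and 2.08 Å for N9-C6 at the transition state of the oxazol-2-yl member.

How do the two new bonds stand against each other? At the transition state of the methoxymethyl member, N9-C6 and N7-C4 are about equally far along, and N9-C6 and N7-C4 are about equally far along at the transition state of the methoxycarbonyloxy member. And where on the path do these saddle points lie? The transition state is early in all four members.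

What about the charge on one reacting atom from member to member? We look at the end carbon. Among the open chains the calculation has C6 with a charge of -0.23 e at the transition state of the methoxymethyl member and C6 with a charge of -0.20 e at the transition state of the methoxycarbonyloxy member. Among the rings it has C6 with a charge of -0.23 e at the transition state of the 3-furyl member and C6 with a charge of -0.22 e at the transition state of the oxazol-2-yl member.

Now the whole reaction, from the separate molecules to the closed ring. The methoxymethyl member ends as `COCCc1cnnn1[Si](C)(C)C`, and the other products differ from it in the group on the methylene. In rising order of the reaction energy in electronic energy between the separate, relaxed molecules of the two sides at ωB97M-V/def2-TZVP//B3LYP-D3(BJ)/def2-SVP in the gas phase: the methoxycarbonyloxy member, -70.4 kcal/mol, and the oxazol-2-yl member, -69.8 kcal/mol, about the same; the 3-furyl member, -68.5 kcal/mol, and the methoxymethyl member, -67.9 kcal/mol, about the same.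

Does the reaction energy go along with the barrier here?

Among the four members, in every pair that differs in both, the lower barrier in electronic energy above the separated molecules at ωB97M-V/def2-TZVP//B3LYP-D3(BJ)/def2-SVP in the gas phase goes with the lower reaction energy between the separate, relaxed molecules of the two sides; in one further pair the barrier differs though the reaction energy does not.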